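Study notes, one step, drawn with its labels: `CC(C)/[CH:6]=[S+:7]/[O-:8].c1csc([CH:5]=[CH2:4])n1>>CC(C)[C@H:6]1[S:7][O:8][C@H:5](c2nccs2)[CH2:4]1`.

On seeing these structures, the forecaster thought of a three-atom dipole across C6, S7 and O8 meeting a two-atom unit in C4 and C5. As drawn, from left to right, this step is a 1,3-dipolar cycloaddition of a sulfine (a thiocarbonyl oxide) to an alkene. Partner A is `CC(C)/[CH:6]=[S+:7]/[O-:8]`, which bears C6, S7 and O8, and partner B is `[CH2:4]=[CH:5]c1nccs1`, which bears C4 and C5.

Now the drawing itself. C6 carries the isopropyl group and is double-bonded to S7. S7 bears a formal plus charge and holds O8, which bears a formal minus charge. C5 carries the thiazole ring and is double-bonded to the methylene end, C4. Two bonds form, C6-C4 and O8-C5. C6-S7 drops to a single bond, and C4-C5 drops to a single bond. The product ring runs C6, S7, O8, C5, C4 and back to C6, five atoms in all.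

Back to the forecaster's reasoning, which went through the ends of each partner. The forecaster reasoned, probably mistakenly, that C6 would be the nucleophilic, electron-rich end of the sulfine, a role that usually falls to the oxygen. It reasoned that O8 would suit bonding to a carbon able to bear positive charge. The thiazole ring on C5 should stabilise positive character developing there, and that should leave the methylene C4 as the site for attack by C6. The forecaster inferred that C6-C4 would be considerably further along than O8-C5. It expected a short forming carbon-carbon distance and a long forming carbon-oxygen distance. The forecaster expected the conjugating ring to lower the barrier somewhat by stabilising a polarized transition state. The forecaster concluded that the transition state would stand central between reactants and product.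

Time for the calculation. What follows is electronic energy at ωB97M-V/def2-TZVP on geometries from B3LYP-D3(BJ)/def2-SVP in the gas phase wherever nothing else is named, with each barrier counted from the separated molecules.

The opening question is how high the step stands, and the calculation finds a barrier in electronic energy above the separated molecules at ωB97M-V/def2-TZVP//B3LYP-D3(BJ)/def2-SVP in the gas phase that comes to 15.2 kcal/mol. The blind forecast of 15.0 kcal/mol for the barrier in electronic energy above the separated molecules at ωB97M-V/def2-TZVP//B3LYP-D3(BJ)/def2-SVP in the gas phase came out 0.2 kcal/mol too low, which counts as a hit. For the whole step, the calculation also has a -36.7 kcal/mol reaction energy in electronic energy between the separate, relaxed molecules of the two sides at ωB97M-V/def2-TZVP//B3LYP-D3(BJ)/def2-SVP in the gas phase.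

Next comes the geometry of the saddle point, where the reacting atoms form a ring of five atoms, exo. This structure has a single imaginary frequency of 382i cm-1. Its carbon-carbon contact comes out as a C6-C4 distance of 2.06 Å at the transition state. The forecast of 2.15 Å for C6-C4 came out 0.09 Å too long, which counts as a hit. The carbon-oxygen contact comes out as an O8-C5 distance of 2.42 Å. The forecast of 2.40 Å for O8-C5 came out 0.02 Å too short, which counts as a hit. For comparison, the finished ring has a C6-C4 distance of 1.54 Å at the product end of the path and an O8-C5 distance of 1.42 Å.

A look at the frontier orbitals of the separate molecules comes in here. Partner A has the HOMO of partner A at -6.7 eV at B3LYP-D3(BJ)/def2-SVP and the LUMO of partner A at -1.9 eV at B3LYP-D3(BJ)/def2-SVP. Partner B has the HOMO of partner B at -6.4 eV at B3LYP-D3(BJ)/def2-SVP and the LUMO of partner B at -1.6 eV at B3LYP-D3(BJ)/def2-SVP. Crossing between the two, the gap from the HOMO of partner A to the LUMO of partner B at B3LYP-D3(BJ)/def2-SVP, 5.1 eV, is larger than the gap from the HOMO of partner B to the LUMO of partner A at B3LYP-D3(BJ)/def2-SVP, 4.4 eV.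

Now to the electrons at the saddle point. By bond order is meant the Wiberg bond order in the IAO basis, by charge the IAO charge, at B3LYP-D3(BJ)/def2-SVP. In the computed structure, partner B has given up 0.06 e of charge at the transition state, and partner A has taken up 0.06 e of charge at the transition state.

How far have the bonds come at that point? The two new ones show C6-C4 with a bond order of 0.47 at the transition state and O8-C5 with a bond order of 0.21. Elsewhere among the reacting atoms stand C6-S7 with a bond order of 1.26, C4-C5 with a bond order of 1.45 and S7-O8 with a bond order of 1.18. C6-C4 has made 47% of its change in bond order, and O8-C5 has made 21% of its change in bond order. The motion over the saddle point has its own split: C6-C4 makes up 86% of the stretching of the two forming bonds in the imaginary mode, and O8-C5 makes up 14% of the stretching of the two forming bonds in the imaginary mode. Along the path C6-C4 changes before O8-C5, with a synchronicity of 0.63 at the transition state. On average the two forming bonds stand at 34% of their change in bond order at the transition state. The blind forecast that the transition state would be central does not hold: the transition state is early.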